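`N#C[c:3]1[cH:5][cH:1]o[cH:7]1.c1csc([CH:9]=[O:6])c1>>N#C[C:3]1=[CH:5][C@H:1]2O[C@@H:7]1[O:6][C@@H:9]2c1cccs1`

Two bonds form, C1-C9 and C7-O6, and none breaks. As drawn, a furan that carries a cyano group meets the aldehyde group of a thiophene; the two new bonds tie the carbonyl carbon and its oxygen across the furan ring into a bicyclic product.

To name the molecules, partner A is `N#C[c:3]1[cH:5][cH:1]o[cH:7]1`, which bears C1, C3, C5 and C7, and partner B is `[O:6]=[CH:9]c1cccs1`, which bears O6 and C9. In the calculation the reactant end of the path is one complex in which the two partners lie side by side.

Reactant end of the path, transition state, product end: in that order, the labelled atoms' IAO charges, at B3LYP-D3(BJ)/def2-SVP, in e: C1 0.02, 0.02, 0.07; C5 -0.18, -0.12, -0.11; C3 -0.10, -0.09, -0.07; C7 0.06, 0.22, 0.27; C9 0.24, 0.11, 0.07; O6 -0.41, -0.43, -0.40.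

C9 is the aldehyde carbon, bonded to the thiophene ring, to O6 and to one hydrogen. In the computed charges the largest shift toward negative charge among the labelled atoms on the way to the transition state is C9's: 0.13 e.

C7 is the furan carbon that lies between the ring oxygen and C3, the carbon with the cyano group. By the same charges, on the way to the transition state C7 has become more positive by 0.16 e: the largest such shift among the labelled atoms.

Once more in the order reactant end of the path, transition state, product end, the bonds that change have these Wiberg orders (IAO basis, at B3LYP-D3(BJ)/def2-SVP): C1-C9 0.00, 0.49, 0.91; C7-O6 0.01, 0.53, 0.93; C5-C3 1.20, 1.52, 1.78; C1-C5 1.66, 1.25, 1.00; C3-C7 1.53, 1.12, 0.93; C9-O6 1.82, 1.28, 0.95.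

C1-C9 makes up 55% of the stretching of the two forming bonds in the transition state's imaginary mode (601i cm-1): the largest share.

The furan ring and the aldehyde group both change shape on the way to the exo transition state, where the reacting atoms form a ring of six. According to the calculation, to reach its shape at the transition state partner A needs 31.8 kcal/mol of electronic energy and partner B 17.0 kcal/mol at B3LYP-D3(BJ)/def2-SVP in the gas phase: the larger part of the distortion is partner A's. Beside that cost stands an electronic interaction energy of -20.5 kcal/mol between the two distorted partners at the transition state at B3LYP-D3(BJ)/def2-SVP in the gas phase.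

Reactant end of the path, transition state, product end: in that order, the sum of the Wiberg orders of the changing bonds that end at one atom: C9 (C1-C9 and C9-O6): 1.82, 1.77, 1.86, all three within 0.10 of each other; C7 (C7-O6 and C3-C7): 1.54, 1.65, 1.86, the transition state's neither the lowest nor the highest of the three by as much as 0.10.

For the closing of C1-C9 and C7-O6 in the same step the calculation finds a barrier in electronic energy above the separated molecules at ωB97M-V/def2-TZVP//B3LYP-D3(BJ)/def2-SVP in the gas phase that comes to 29.6 kcal/mol.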